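The drawn reaction `N#CC[N:3]=[N+:8]=[N-:1].CS(=O)(=O)[C:2](C)=[CH2:7]>>CS(=O)(=O)[C@:2]1(C)[N:3](CC#N)[N:8]=[N:1][CH2:7]1` asks for two new bonds, N3-C2 and N1-C7. As drawn, from left to right, this step is a 1,3-dipolar cycloaddition of an azide to an alkene.

I start with the azide, `N#CC[N:3]=[N+:8]=[N-:1]`. N3 is the nitrogen that carries the carbon chain, N8 is the middle nitrogen with the formal plus charge, and N1 is the terminal nitrogen with the formal minus charge. The chain on N3 is a cyanomethyl group: a methylene carbon, then the cyano group. That methylene carbon sits directly next to N3, and the cyano group sits one carbon further out.

Now the alkene, `CS(=O)(=O)[C:2](C)=[CH2:7]`, whose two ends are different. C2 carries no hydrogen. It bears a methyl group and a methylsulfonyl group, and the sulfur of that group is joined directly to C2 and carries two oxygens and a second methyl group. C7 is a plain methylene end with two hydrogens.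

The drawing pairs these ends in one definite way. N3, with its cyanomethyl group, joins C2, the carbon with the methyl and methylsulfonyl groups. N1, the terminal nitrogen with no substituent, joins the methylene end C7.

Next comes the bookkeeping for the bonds already there. No bond breaks outright in this step. C2-C7 drops to a single bond, and N3-N8 drops to a single bond. N8-N1 is drawn as a double bond on both sides of the arrow. The two formal charges of the azide are gone from the drawn product.

The product is `CS(=O)(=O)[C@:2]1(C)[N:3](CC#N)[N:8]=[N:1][CH2:7]1`, with a five-membered ring that runs from C2 to N3, N8, N1 and C7, then back to C2. Three nitrogens stand in a row in that ring, and two carbons complete it. N3 is now a ring nitrogen with three single bonds, one of them to the cyanomethyl group. C7 is a ring methylene joined to N1 and C2. C2 now carries four different groups, namely the methyl group, the methylsulfonyl group, N3 and C7, and it is drawn with one defined configuration. The cyano group and the sulfonyl group come through the step as drawn in the reactants.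

Energies are electronic, at B3LYP-D3(BJ)/def2-SVP in the gas phase, counted from the complex of the two partners; how far a bond has come means the share made of its change in Wiberg bond order between the path's two ends. 17.2 kcal/mol up to the saddle point, -21.4 kcal/mol from end to end of the path. At the saddle point N3-C2 measures 2.14 Å (bond order 0.32) and N1-C7 measures 2.07 Å (bond order 0.41). 37%: so far, on the mean, the two forming bonds have come at the saddle point; over 434 steps of the class, computed alike, the median is 35%, and the middle eight tenths run from 26% to 39%: this step lies inside that span. Cut in two at their median reaction energy, -21.0 kcal/mol, these steps part so: the more downhill half has its saddle points at a median of 34%, the other half at 37%: in this class the bonds have come less far at the saddle points of the more downhill steps; this step is of the more downhill half. Taken class by class, 87 classes computed alike: the classes' saddle points lie at a median of 27% in the third with the most downhill median reaction energies (-107.9 kcal/mol to -31.5 kcal/mol), 39% in the middle third, 51% in the third at the uphill end (-9.5 kcal/mol to +39.7 kcal/mol); this step's class, at -21.0 kcal/mol, belongs to the middle third; for related steps textbooks know this direction, the more downhill the earlier the saddle point, as the Hammond postulate. On a next step of this step's class allow for 9 points to either side of the class's median: eight of ten or more of its steps lie within that; less far the more downhill that next step is.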